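How high is the barrier of this step, and how much does that number depend on the level of theory?

The bonds to be made and broken are in the drawing, `C[C:9](=O)[C@@:7]1(C2CCCC2)[CH:1]=[CH:6][CH:3]=[CH:2]1>>C[C:9](=O)[C@@H:1]1[C:7](C2CCCC2)=[CH:2][CH:3]=[CH:6]1`: C9-C1 forms and C9-C7 breaks. So the carbonyl carbon C9, which carries a methyl group and an oxygen, leaves C7 and attaches to C1, the neighbour of C7 in the five-membered ring.

The ring has to change as well, and it helps to read it atom by atom. On the left, C1-C6 and C3-C2 are drawn double, and C7 is the saturated ring atom, holding the acetyl group and the cyclopentyl group. On the right, C1 is the saturated ring atom, holding the acetyl group and a hydrogen, while C7 keeps the cyclopentyl group. C1-C6 drops to a single bond, and so does C3-C2. C7-C2 rises to a double bond, and so does C6-C3.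

The step drawn here, read from left to right, is a [1,5]-sigmatropic shift of an acyl group around a cyclopentadiene ring.

That leaves three questions for you. What does it cost to get from the left structure to the saddle point? What separates the two sides in energy? And how far does each of these numbers differ from level to level?

The level is B3LYP-D3(BJ)/def2-SVP in the gas phase and the energies are given in electronic energy, unless something else is named; a barrier is counted from the reactant at its lowest located minimum. The saddle point and the minima on both sides were optimised at that same level, and every other level here is a single point on those geometries. Keep the name of the level attached to each number you read.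

To reach the saddle point, the reactant needs a barrier of 19.8 kcal/mol in electronic energy above the reactant at its lowest located minimum at B3LYP-D3(BJ)/def2-SVP in the gas phase. The first of the single points gives a barrier of 17.9 kcal/mol in electronic energy above the reactant at its lowest located minimum at B3LYP/6-31G(d)//B3LYP-D3(BJ)/def2-SVP in the gas phase. The next one, with a new name for the method, gives a barrier of 20.9 kcal/mol in electronic energy above the reactant at its lowest located minimum at M06-2X/6-31G(d)//B3LYP-D3(BJ)/def2-SVP in the gas phase. The last one, on the same structures again, gives a barrier of 21.0 kcal/mol in electronic energy above the reactant at its lowest located minimum at M06-2X/6-311+G(d,p)//B3LYP-D3(BJ)/def2-SVP in the gas phase.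

Now the two ends of the step. Between the left and right structures, the calculation arrives at a reaction energy of -2.8 kcal/mol in electronic energy between the separate, relaxed molecules of the two sides at B3LYP-D3(BJ)/def2-SVP in the gas phase. The single points supply a reaction energy of -4.8 kcal/mol in electronic energy between the separate, relaxed molecules of the two sides at B3LYP/6-31G(d)//B3LYP-D3(BJ)/def2-SVP in the gas phase, then a reaction energy of -1.8 kcal/mol in electronic energy between the separate, relaxed molecules of the two sides at M06-2X/6-31G(d)//B3LYP-D3(BJ)/def2-SVP in the gas phase. The last of them supplies a reaction energy of -1.6 kcal/mol in electronic energy between the separate, relaxed molecules of the two sides at M06-2X/6-311+G(d,p)//B3LYP-D3(BJ)/def2-SVP in the gas phase.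

That brings us to your second question, the distance of each barrier from the one at the geometry's own level. Take the levels in the same order as before. Set against B3LYP-D3(BJ)/def2-SVP, B3LYP/6-31G(d)//B3LYP-D3(BJ)/def2-SVP lowers the barrier, counted from the reactant at its lowest located minimum, by 2.0 kcal/mol, both in electronic energy in the gas phase. For the next name on the list, set against B3LYP-D3(BJ)/def2-SVP, M06-2X/6-31G(d)//B3LYP-D3(BJ)/def2-SVP raises the barrier, counted from the reactant at its lowest located minimum, by 1.1 kcal/mol, both in electronic energy in the gas phase. And for the last, set against B3LYP-D3(BJ)/def2-SVP, M06-2X/6-311+G(d,p)//B3LYP-D3(BJ)/def2-SVP raises the barrier, counted from the reactant at its lowest located minimum, by 1.2 kcal/mol, both in electronic energy in the gas phase.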